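`CN(C)C(=O)[N-:7]/[N+:6](C)=[N:8]/C.FC(F)(F)[C:4]#[CH:5]`

Note to self, bonds to make: N8-C4 and N7-C5, labels as drawn in `CN(C)C(=O)[N-:7]/[N+:6](C)=[N:8]/C.FC(F)(F)[C:4]#[CH:5]>>CN(C)C(=O)[N:7]1[N:6](C)[N:8](C)[C:4](C(F)(F)F)=[CH:5]1`. The step drawn here, read from left to right, is a 1,3-dipolar cycloaddition of an azimine to an alkyne. N8-N6 drops to a single bond. C4-C5 drops to a double bond. N6-N7 is drawn single on both sides of the arrow. Every atom bonded to a neighbour on the left is still bonded to that neighbour on the right.

Take the azimine, `C/[N:8]=[N+:6](\C)[N-:7]C(=O)N(C)C`. It is an open chain of three nitrogens with N6 in the middle. N6 carries the formal positive charge and a methyl group. N7, at one end, carries the formal negative charge and the dimethylamide group, attached through its carbonyl carbon. N8, at the other end, is the double-bonded terminus; it has no formal charge and carries a methyl group.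

The alkyne is `[CH:5]#[C:4]C(F)(F)F`, with a terminal triple bond between C4 and C5. C4 carries the trifluoromethyl group and C5 carries the one hydrogen. So the pairing as drawn puts the methyl-bearing end of the chain, N8, onto the carbon with the trifluoromethyl group, and the acylated end, N7, onto the carbon with the hydrogen.

New in `CN(C)C(=O)[N:7]1[CH:5]=[C:4](C(F)(F)F)[N:8](C)[N:6]1C` is a five-membered ring of three nitrogens and two carbons, closed by N8-C4 and N7-C5. The formal charges are gone, C4 now bears N8 beside its trifluoromethyl group, and C5 bears N7 beside its hydrogen.

Barriers from the separated molecules, in electronic energy, in the gas phase, on geometries optimised at B3LYP-D3(BJ)/def2-SVP. This step's barrier is 12.0 kcal/mol at B3LYP/def2-SVP and 3.4 kcal/mol at B3LYP-D3(BJ)/def2-SVP: it moves by -8.6 kcal/mol. Eight of ten of the 255 steps of its class computed alike show a move between -10.2 kcal/mol and -7.4 kcal/mol, with a median of -8.8 kcal/mol: this step lies inside that span. For a next step of this class computed alike: add the class's median to the barrier at B3LYP/def2-SVP and allow for 1.4 kcal/mol: so near the sum came to the barrier at B3LYP-D3(BJ)/def2-SVP in eight of ten or more of these steps. This step's own sum, 3.2 kcal/mol, misses its barrier at B3LYP-D3(BJ)/def2-SVP by 0.2 kcal/mol: within the allowance.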